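Molecule A is drawn as `n1(c(oc2C[CH2:5][N:2]([C:1](=[O:3])C)[CH2:4]c12)=O)C(NCCCCc1ccccc1)=O`. From its phenyl ring, a butyl chain runs to the nitrogen of a urea unit, whose carbonyl carbon sits on the ring nitrogen of an oxazolone. That oxazolone is fused to a ring holding N2, and N2 carries the acetyl group built on C1 and O3. The structures and energies stem from OrbMol v2 (a neural network potential). Molecule B is drawn as `[C@H]1(N(C(C2CC2)=O)CC2(C[CH2:9][N:8]([C:11](=[O:7])[c:10]3[nH]c4ccccc4[cH:12]3)[CH2:6]C2)C1)C(=O)O`. From its carboxylic acid, the walk enters a nitrogen ring whose nitrogen carries a cyclopropanecarbonyl group. A spiro carbon joins that ring to a second ring holding N8, and N8 carries the indole-carbonyl group built on C11 and O7. The step, each time, is a rotation around the bond from carbon to nitrogen in a tertiary amide. In both drawings a carbonyl carbon sits on a ring nitrogen with a ring methylene on either side: C4 and C5 at N2, C6 and C9 at N8. At the carbonyl end they part: C1 bears a methyl group, whereas C11 bears C10, the indole carbon bonded to the ring nitrogen and to C12. At the nitrogen end, C4 is bonded to the fused ring, whereas C6 and C9 each lead through a further methylene to the spiro carbon. The molecules differ in more than the groups next to the axis. C5 and C4 of molecule A trade places: C5 is on the side of O3 in the starting form, C4 in the final form. C1-N2 of molecule A moves from 1.37 Å through 1.45 Å at the top of the barrier to 1.37 Å. Gas-phase electronic energy is meant, measured from the starting minimum. The acetyl group turns over a 15.9 kcal/mol barrier for molecule A. Each barrier comes from one starting conformer only. Counted from the start, the final form of molecule A is 1.4 kcal/mol higher. The potential approximates ωB97M-V with def2-TZVPD. C9 and C6 of molecule B trade places: C9 is on the side of O7 in the starting form, C6 in the final form. In the starting form the dihedral angle O7-C11-N8-C9 of molecule B is about 0°, at the top of the barrier 61°, in the final form about 145°. In the starting form the dihedral angle O7-C11-N8-C6 of molecule B is about -145°, at the top of the barrier -60°, in the final form about 0°. At the top of the barrier both groups on N8 of molecule B lean toward O7, one on each face of the carbonyl plane. C11-N8 of molecule B reads 1.45 Å at the top of the barrier, against 1.38 Å in the starting form and 1.38 Å in the final form. The angle sum at N8 of molecule B reads about 330° at the top of the barrier, against 353° in the starting form and 352° in the final form. A turn about C11-C10 of molecule B comes with the motion. The tilt about C11-C10, counted from flat, of molecule B reads about 0° at the top of the barrier, against about 35° in the starting form and about 35° in the final form. C11-C10 of molecule B reads 1.46 Å at the top of the barrier, against 1.49 Å in the starting form and 1.49 Å in the final form. The indole-carbonyl group turns over an 8.3 kcal/mol barrier for molecule B. Each molecule has a single computed saddle point here, and others may exist. The end of molecule B lies at 0.1 kcal/mol against the start, which counts as level. Molecule B passes over a barrier 7.6 kcal/mol lower than that of molecule A.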